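I start where I always start, with the drawing and with what hangs on each reacting atom. The step as drawn is `C[N+:1](=[CH2:4])[N-:7]C(=O)C(F)(F)F.C=CC[CH:2]=[CH2:5]>>C=CC[C@@H:2]1[N:7](C(=O)C(F)(F)F)[N:1](C)[CH2:4][CH2:5]1`. The step drawn here, read from left to right, is a 1,3-dipolar cycloaddition of an azomethine imine to an alkene.

In the dipole, N1 is the middle atom: it carries the formal positive charge, a methyl group, a double bond to C4 and a single bond to N7. C4 is a plain methylene end with two hydrogens. N7 carries the formal negative charge and the trifluoroacetyl group, with the carbonyl carbon directly on that nitrogen. In the other partner, the reacting double bond runs between C2 and C5. C2 carries one hydrogen and the allyl group, and C5 is a second methylene end. The far alkene of that allyl group has no labels and appears unchanged on the product side.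

Two bonds form: C4-C5 joins the two methylene ends, and N7-C2 joins the acylated nitrogen to the carbon with the allyl group. C4-N1 drops to a single bond, and C5-C2 drops to a single bond. The product is a five-membered ring with two neighbouring nitrogens. In that ring, N1 keeps the methyl group, N7 keeps the trifluoroacetyl group and C2 keeps the allyl group.

From here on the calculation takes over. For the energies, unless something else is named, an energy here is an electronic energy at B3LYP-D3(BJ)/def2-SVP in the gas phase and a barrier is counted from the complex of the two partners. For the bonds, the bond orders are of Wiberg's kind, in the IAO basis.

Now look at the pairs C4 with C5 and N7 with C2. In the calculation, at 2% of the stretch of the path in which the bonds change, the electronic energy at B3LYP-D3(BJ)/def2-SVP in the gas phase is 2.3 kcal/mol above the complex of the two partners, with C4-C5 at 2.70 Å (bond order 0.08), N7-C2 at 2.66 Å (0.06).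

Where does the transition state lie? 36% of the stretch of the path in which the bonds change lies before the transition state. At the transition state the two forming bonds stand, on average, at 31% of their change in bond order; under 40% counts as early and over 60% as late, so it is early; the per cent of the stretch measures something else, the place on the way.

How high is the climb to it? The climb comes out as a barrier of 7.0 kcal/mol above the complex of the two partners, in electronic energy at B3LYP-D3(BJ)/def2-SVP in the gas phase. Beside that barrier stands a barrier of 11.2 kcal/mol above the complex of the two partners, in electronic energy at ωB97M-V/def2-TZVP//B3LYP-D3(BJ)/def2-SVP in the gas phase.

Which of the two new bonds has come further at the transition state? C4-C5 is further along than N7-C2 at the transition state.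

Do the two new bonds change together or one after the other? Along the path C4-C5 changes before N7-C2. In numbers, C4-C5 is half changed at 41% of the stretch of the path in which the bonds change, and N7-C2 is half changed at 61% of that stretch. Along the path the bonds change in one stage.

Look again at C4 with C5 and N7 with C2. On the same path, at 74% of the stretch of the path in which the bonds change, the electronic energy at B3LYP-D3(BJ)/def2-SVP in the gas phase is 9.3 kcal/mol below the complex of the two partners, with C4-C5 at 1.58 Å (bond order 0.93), N7-C2 at 2.03 Å (0.61). The point at 74% of that stretch is not the path's end: its energy stands 29.0 kcal/mol above the minimum at the product end of the path. The step has a reaction energy of -38.3 kcal/mol between the minima at the two ends of the path, in electronic energy at B3LYP-D3(BJ)/def2-SVP in the gas phase.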